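`COC(=O)O[C:3]1=[CH:5][CH2:9]N(C)[CH2:7]1`

The two carbons that lose hydrogen, C9 and C7, both sit on the ring nitrogen, and that nitrogen carries a methyl group. Each of the two is a methylene carbon of the ring. C9 is bonded on its other side to C5, a ring carbon with one hydrogen. C7 is bonded on its other side to C3, and C3 carries the oxygen of the carbonate group. C3 and C5 are joined by the one double bond of the ring. C9 and C7 are not bonded to each other: the nitrogen lies between them, so H9 and H7 have to meet across it.

As drawn, the step is `COC(=O)O[C:3]1=[CH:5][CH2:9]N(C)[CH2:7]1>>COC(=O)O[c:3]1[cH:5][cH:9]n(C)[cH:7]1.[H][H]`. The step drawn here, read from left to right, is a loss of dihydrogen from a five-membered ring (a 1,4-elimination across the ring).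

Which bonds have to change? H9 leaves C9 and H7 leaves C7, so H9-C9 and C7-H7 break, and H9-H7 forms between the two departing hydrogens. Two bonds break and one forms. Inside the ring, the drawn structures show C9-C5 and C3-C7 each rising to a double bond, and C5-C3 dropping to a single bond. The carbonate group and the methyl group stand unchanged on both sides of the arrow.

What price should such a step carry? The forecaster reasoned that the step would be costly, because two carbon-hydrogen bonds would have to break with only one bond between the hydrogens to replace them. It reasoned that overlap between two hydrogens pointing in different directions would be poor. The forecaster expected the new delocalised bonding of the ring to lower the price without making it cheap.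

In what order should the bonds move? The forecaster argued that the two carbon-hydrogen bonds would differ. It reasoned that H9-C9 would be the weaker bond because C9 stood allylic to the double bond, a mistaken distinction, since C7 is allylic too. The forecaster expected H9-C9 to lengthen first and H9-H7 to close late. That uneven start should give a path in two stages. The forecaster expected a late transition state as well, because product-like bonding would have to be in place before the dihydrogen could leave.

How high does the saddle point stand in the calculation? Barriers are counted from the minimum at the reactant end of the path; unless something else is named they are given in electronic energy, in the gas phase, at B3LYP-D3(BJ)/def2-SVP. By bond order is meant the Wiberg bond order in the IAO basis, by charge the IAO charge. At the saddle point the eye goes to the two hydrogens and to the carbons they are leaving. 36% into the stretch of the path in which the bonds change, the electronic energy at B3LYP-D3(BJ)/def2-SVP in the gas phase stands at 46.6 kcal/mol above the minimum at the reactant end of the path; H9-H7 is 1.12 Å long (bond order 0.40), H9-C9 is 1.50 Å long (0.48), C7-H7 is 1.51 Å long (0.48). For the height of this pass the calculation gives a barrier of 46.6 kcal/mol in electronic energy above the minimum at the reactant end of the path at B3LYP-D3(BJ)/def2-SVP in the gas phase. Beside it stands a barrier of 49.3 kcal/mol in electronic energy above the minimum at the reactant end of the path at ωB97M-V/def2-TZVP//B3LYP-D3(BJ)/def2-SVP in the gas phase. The blind forecast of 62.0 kcal/mol for the barrier in electronic energy above the minimum at the reactant end of the path at B3LYP-D3(BJ)/def2-SVP in the gas phase was 15.4 kcal/mol too high.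

Where on the path does this saddle point stand? The transition state lies at 36% of the stretch of the path in which the bonds change. The blind forecast that the transition state would be late does not hold: judged by how far the bond changes have come, the transition state is central.

Do the bonds change together or one after the other? The two bonds to carbon come in for a look of their own. Along the path C7-H7 and H9-C9 change together. At the transition state, C7-H7 and H9-C9 are about equally far along. H9-C9 is half changed at 37% of the stretch of the path in which the bonds change, and C7-H7 is half changed at 37% of that stretch. The new bond between the hydrogens is the other one to place. Along the path C7-H7 and H9-H7 change together. For the sequence, the blind forecast that H9-C9 would change before H9-H7 along the path has the numbers leaning in its favour: the bond orders at the saddle point put H9-C9 slightly ahead, though not by enough on every measure for a firm call.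

What shape does the path have as a whole? The forecast that the path would run in two stages does not hold: the path has a single stage.

How far has the new bond come near the close of the stretch? The same three bonds stay in view. 99% into the stretch of the path in which the bonds change, the electronic energy at B3LYP-D3(BJ)/def2-SVP in the gas phase stands at 15.5 kcal/mol above the minimum at the reactant end of the path; H9-H7 is 0.77 Å long (bond order 0.93), H9-C9 is 2.14 Å long (0.04), C7-H7 is 2.14 Å long (0.05). The point at 99% of that stretch is not the path's end: its energy stands 11.6 kcal/mol above the minimum at the product end of the path. Then comes a reaction energy in electronic energy between the minima at the two ends of the path at B3LYP-D3(BJ)/def2-SVP in the gas phase that comes to 3.9 kcal/mol.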